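A: Here is the step: `c1c(c(O)c([c:8]c1C1=C(C(C(=C(C1=O)O)c1ccccc1)=O)O)OC[CH:6]=[CH2:9])O>>Oc1c2[c:8]([C@H:6](CO2)[CH2:9])c(C2C(=O)C(O)=C(c3ccccc3)C(=O)C=2O)cc1O`. C8 is the aryl radical centre. One neighbouring ring carbon carries the allyloxy oxygen, and the other carries the second ring, with its two carbonyl groups, two hydroxyl groups and a phenyl group.

B: And the partner of C8?

A: C6, the inner alkene carbon, which is bonded to the methylene group on oxygen. C9 is the terminal methylene carbon.

B: Which bonds change, as drawn?

A: C6-C8 forms, and no drawn bond breaks. C9-C6 becomes single, and the product carries its unpaired electron on C9.

B: What do we call the step?

A: In kind, the step is an attack of an aryl radical on an allyl group that makes a five-membered ring.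

B: How far apart are C6 and C8 at the transition state, and what does the alkene bond look like there?

A: The computed structure shows C6-C8 of length 2.36 Å at the saddle, with C9-C6 at 1.34 Å in the transition structure.

B: And the alkene bond on the reactant side?

A: The calculation shows a C9-C6 separation of 1.32 Å in the path's first minimum.

B: On the other side of the step?

A: There we find a C6-C8 length of 1.52 Å in the path's last minimum, with a C9-C6 length of 1.48 Å at the path's end.

B: What is the barrier?

A: For the energies, counting starts at the reactant-side minimum, with gas-phase electronic energy. The neural network potential OrbMol v2 provided both energies and geometries. The climb comes out as a 3.6 kcal/mol barrier. A single initial conformer lies behind the barrier.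

B: Where does the step finish?

A: The calculation puts it at a -33.9 kcal/mol reaction energy, from start to end of the path. The potential imitates ωB97M-V in def2-TZVPD.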